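`[N-:5]=[N+:3]=[O:2].C/[CH:9]=[CH:8]/CC#N>>C[C@@H:9]1[O:2][N:3]=[N:5][C@H:8]1CC#N`

`[N-:5]=[N+:3]=[O:2].C/[CH:9]=[CH:8]/OC(F)(F)F>>C[C@@H:9]1[O:2][N:3]=[N:5][C@H:8]1OC(F)(F)F`

As drawn, from left to right, either reaction is a 1,3-dipolar cycloaddition of nitrous oxide to an alkene.

The two structures differ at one place, the group on C8. In the cyanomethyl member, C8 carries a methylene carbon bearing a cyano group; in the trifluoromethoxy member, it carries an oxygen bearing a trifluoromethyl group. C8 is an alkene carbon that gains a bond in the reaction, and the varied group stands directly on this reacting atom. The second alkene carbon, C9, carries a methyl group in both members, and the two substituents are drawn trans across C9-C8. The partner common to both reactions is nitrous oxide, a chain of three atoms, N5, N3 and O2, drawn with a negative charge on N5 and a positive charge on N3. In each reaction, two bonds form, O2-C9 and N5-C8, while O2-N3 drops to a single bond and C9-C8 drops to a single bond. No bond breaks as drawn. Each product is an uncharged five-membered ring of C9, O2, N3, N5 and C8, with a double bond between N3 and N5. C8 retains the varied group, C9 retains the methyl group, and both ring carbons are drawn with a defined configuration.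

The barriers are given in electronic energy, all of them at B3LYP-D3(BJ)/def2-SVP; both media use one set of geometries, optimised in the gas phase; which barrier is the lower is said only for gaps over 1.0 kcal/mol; the two barriers have the same kind of zero: the separated molecules. In the gas phase the barrier is 23.8 kcal/mol for the cyanomethyl member and 27.6 kcal/mol for the trifluoromethoxy member; between the two lies a gap of 3.8 kcal/mol, the cyanomethyl member being the lower. The cyanomethyl member's barrier stands at 23.6 kcal/mol and the trifluoromethoxy member's at 27.4 kcal/mol in a conductor-like polarizable continuum model of acetonitrile: the cyanomethyl member has the lower barrier, by 3.8 kcal/mol. With the change of medium the cyanomethyl member's barrier moves by -0.2 kcal/mol and the trifluoromethoxy member's by -0.2 kcal/mol: taken as the trifluoromethoxy member's barrier less the cyanomethyl member's, the gap is +3.8 kcal/mol before the change and after, the same to the tenth. With 214 pairs of 201 reactions of this class counted, barriers move by 0.4 kcal/mol in the median, gaps by 0.5 kcal/mol, each taken without its sign; in eight of ten pairs the gap moves by 1.0 kcal/mol at most; among the 120 pairs with a called gap in the gas phase the order is the same in the conductor-like model of acetonitrile for 108, the other way round for none and too close to call for 12; the count takes in this pair too. Turning to a further pair of the class, the gap in the conductor-like model of acetonitrile is usually found within 1.0 kcal/mol of the gap in the gas phase; a single barrier moves no further here than a gap: 0.4 kcal/mol in the median against 0.5 kcal/mol; these numbers are on the change of medium alone, not on how true the continuum model is. With 0.0 kcal/mol, the move of this pair's gap lies within the allowance of 1.0 kcal/mol; the cyanomethyl member has the lower barrier in the gas phase and in the conductor-like model of acetonitrile alike: the order holds.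

How often such an estimate holds was counted on some computed cases of the class; for further cases it may hold less often.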